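`C[C@@:8]1([CH:7]=O)[CH:1]=[CH:5][CH:6]=[C:2]1C1CCCC1>>C[C:8]1=[CH:1][CH:5]=[CH:6][C@:2]1(C1CCCC1)[CH:7]=O`

`C[C@@:8]1([CH:7]=O)[CH:1]=[CH:5][CH:6]=[C:2]1c1ccncc1>>C[C:8]1=[CH:1][CH:5]=[CH:6][C@:2]1(c1ccncc1)[CH:7]=O`

Each of the two reactions drawn here, read from left to right, is a [1,5]-sigmatropic shift of an acyl group around a cyclopentadiene ring.

The cyclopentyl member and the 4-pyridyl member differ in one group, the one on C2: a cyclopentyl ring in the first, and in the second a pyridine ring joined through the carbon opposite its nitrogen. The rest of the two starting materials is the same. Each has a five-membered ring of C8, C1, C5, C6 and C2, with double bonds drawn at C1-C5 and C2-C6. C8 is the saturated ring carbon, and it carries a methyl group and a formyl group, whose carbon is C7. In both reactions the C7-C8 bond breaks and the C7-C2 bond forms. In the ring, C8-C1 rises to a double bond, C6-C5 rises to a double bond, C2-C6 drops to a single bond and C5-C1 drops to a single bond. The changed group stands on a reacting atom: C2 is the carbon where the new bond forms, and it is next to C8 in the ring. Each product is again a cyclopentadiene. C2 is now its saturated ring carbon, holding the formyl group and the cyclopentyl or 4-pyridyl group, and the methyl group stays on C8.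

One set of geometries, from the gas phase, serves both media; a gap is called only where it is larger than 1.0 kcal/mol; every barrier below is an electronic energy at B3LYP-D3(BJ)/def2-SVP; for either member a barrier is the height above the reactant at its lowest located minimum. The barriers in the gas phase are 13.8 kcal/mol for the cyclopentyl member and 16.8 kcal/mol for the 4-pyridyl member; between the two lies a gap of 3.0 kcal/mol, the cyclopentyl member being the lower. In a conductor-like polarizable continuum model of acetonitrile one finds a barrier of 14.4 kcal/mol for the cyclopentyl member and of 17.5 kcal/mol for the 4-pyridyl member; the cyclopentyl member's is the lower by 3.1 kcal/mol. Set against the gas phase, the conductor-like model of acetonitrile moves the cyclopentyl member's barrier by +0.6 kcal/mol and the 4-pyridyl member's by +0.7 kcal/mol; the gap between the two, counted as the 4-pyridyl member's barrier less the cyclopentyl member's, changes from +3.0 kcal/mol to +3.1 kcal/mol, by 0.1 kcal/mol. Over 119 counted pairs, made of 98 reactions of this class, a gap moves by 0.3 kcal/mol in the median where a barrier moves by 0.4 kcal/mol (sizes alone), and by 0.7 kcal/mol or less in eight pairs of ten; taken over the 33 pairs whose gap is called in the gas phase: the same order in the conductor-like model of acetonitrile in 28, the other order in none, too close to call in 5; this pair is among those counted. If a further pair of this class is in question, the gap in the conductor-like model of acetonitrile is estimated as the gap in the gas phase, plus or minus 0.7 kcal/mol in eight cases of ten; a single barrier moves further, though by less than twice as much: 0.4 kcal/mol in the median against 0.3 kcal/mol; these numbers are on the change of medium alone, not on how true the continuum model is. For this pair the gap's move is 0.1 kcal/mol: within the 0.7 kcal/mol that covers eight cases of ten; the order of the two holds, with the cyclopentyl member the lower in the gas phase as in the conductor-like model of acetonitrile.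

How often such an estimate holds was counted on some computed cases of the class; for further cases it may hold less often.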